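`CC(C)[C:7]1=[C:6](Cl)[CH2:3][N:4]=[N:9][CH2:8]1`

Groups, straight off the drawing: a chlorine on C6, an isopropyl group on C7, two hydrogens each on C3 and C8, and nothing beyond the ring bonds on N4 and N9. The labelled reaction: `CC(C)[C:7]1=[C:6](Cl)[CH2:3][N:4]=[N:9][CH2:8]1>>CC(C)[C:7]([C:6](Cl)=[CH2:3])=[CH2:8].[N:4]#[N:9]`. As drawn, from left to right, this step is a retro-Diels-Alder loss of dinitrogen from a 3,6-dihydropyridazine to a diene.

The reactant `CC(C)[C:7]1=[C:6](Cl)[CH2:3][N:4]=[N:9][CH2:8]1` is a single molecule with a six-membered ring of four carbons and two nitrogens. Going round it: C3, N4, N9, C8, C7, C6, and back to C3. The ring has two double bonds as drawn, one between N4 and N9, the other between C6 and C7. The other four ring bonds are single: C3-N4, C8-N9, C3-C6 and C7-C8. C3 and C8 are methylene carbons, each bonded to one nitrogen and one carbon of the carbon-carbon double bond. C3 stands next to the chlorine-bearing C6, and C8 stands next to C7 with its isopropyl group. The isopropyl group is attached through its central carbon, which carries one hydrogen and two methyl groups, and none of its own bonds changes in this step.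

The right-hand side has two molecules, the diene `C=C(Cl)C(=C)C(C)C` and dinitrogen `N#N`. Each side counts seven carbons, eleven hydrogens, one chlorine and two nitrogens, so nothing comes in from outside and nothing else leaves. Neither product contains a ring.

Now the bonds, six of them. C3-N4 breaks. C8-N9 breaks. Those are the two bonds that break, and no bond is drawn forming between atoms that were unbonded in the reactant. C3-C6 rises to a double bond. C7-C8 rises to a double bond. C6-C7 drops to a single bond. N9-N4 rises to a triple bond. All six changes belong to the same step.

In the diene, C6 still carries the chlorine and C7 still carries the isopropyl group, and these two carbons are the inner pair of the chain. C3 and C8 are its two methylene ends. Dinitrogen carries no group at all: both substituents leave with the diene.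

How far a bond has come means the share that it has made of its change in Wiberg bond order between the path's two ends; energies are electronic, at B3LYP-D3(BJ)/def2-SVP, in the gas phase, counted from the minimum at the reactant end of the path. The barrier comes to 11.2 kcal/mol, the reaction energy to -30.9 kcal/mol. The saddle point in numbers: C3-N4 1.85 Å (bond order 0.57) and C8-N9 1.83 Å (bond order 0.58). 40%: so far, on the mean, the two breaking bonds have come at the saddle point; over 274 steps of the class, computed alike, the median is 38%, and the middle eight tenths run from 35% to 41%: this step lies at the upper edge of that span, within a point of its end. Cut in two at their median reaction energy, -31.5 kcal/mol, these steps stand so: the more downhill half has its saddle points at a median of 38%, the other half at 39%: within a point of each other: in this class the two halves do not part; this step is of the less downhill half. Its class beside two others computed alike, in the order of their median reaction energies; each gives that median and the median of how far the bonds have come at the saddle points: this step's class, 274 steps: -31.5 kcal/mol, 38%; a 1,3-dipolar cycloaddition of a sulfine (a thiocarbonyl oxide) to an alkene, 299 steps: -30.6 kcal/mol, 37%; a loss of dihydrogen from a five-membered ring (a 1,4-elimination across the ring), 128 steps: +10.1 kcal/mol, 47%. Eight of ten or more of the steps of this step's class keep within 3 points of its median; allow for as much on a next step of the class. This step's reaction energy is better taken from ωB97M-V/def2-TZVP, which on the same geometries gives -35.9 kcal/mol. At ωB97M-V/def2-TZVP the median reaction energy for this step's class would be about -36 kcal/mol in place of -31.5 kcal/mol. At ωB97M-V/def2-TZVP the median reaction energy for the 1,3-dipolar cycloaddition of a sulfine to an alkene would be about -27 kcal/mol in place of -30.6 kcal/mol.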